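A: On seeing `O=[C:4](O)[NH:8][CH:5](O)[OH:6]`, the forecaster thought of a four-centre fragmentation. The drawn structures allow that reading. C4, N8, C5 and O6 make up a ring of four atoms. The hydroxyl oxygen O6 moves from C5 to the carbamate carbon C4. The products are `[H]/[N:8]=[CH:5]\O` and `O=[C:4](O)[OH:6]`.

B: Which bonds change, read off the drawing?

A: C4-O6 forms. N8-C4 breaks. C5-O6 breaks. C5-N8 rises to a double bond.

B: How did the forecaster get from there to a barrier?

A: The forecaster reasoned that a ring of four atoms would align the orbitals poorly for the oxygen attack on the carbonyl carbon. It expected the second hydroxyl group and the nitrogen lone pair to give some help to the carbon that the oxygen leaves. The forecaster held that the cost would stay high without a proton relay.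

B: And where would the transition state lie?

A: The forecaster argued that the three bond changes should go in concert, and that the two sides should be close in stability. It therefore expected a transition state midway along the path.

B: What about the two breaking bonds?

A: The forecaster pictured the carbon-oxygen bond as stretched beyond a single bond but still short of separation. It expected the amide bond to be held short until the oxygen came close, so that its stretch should be the smaller of the two.

B: Now the geometry that the calculation gives.

A: At the start the calculation gives an N8-C4 distance of 1.37 Å at the reactant end of the path and a C5-O6 distance of 1.40 Å. The saddle point it finds has C4-O6 at 1.69 Å and N8-C4 at 1.57 Å and C5-O6 at 2.00 Å at the transition state.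

B: How far have the bonds changed there?

A: A convention comes with that question: by bond order is meant the Wiberg bond order in the IAO basis, by charge the IAO charge, at B3LYP-D3(BJ)/def2-SVP. By that count the calculation finds that C5-O6 has covered 67% of the way to its product bond order at the transition state, and that N8-C4 has covered 37% of the way to its product bond order. The new bond is the third to ask about: C4-O6 has covered 52% of the way to its product bond order. The calculation also finds that on average the three forming and breaking bonds stand at 52% of their change in bond order.

B: Does the path have any break in it?

A: According to the calculation, the path runs in one stage.

B: Then the energy. From where is it counted?

A: The convention is this: barriers are counted from the minimum at the reactant end of the path; unless something else is named they are given in electronic energy, in the gas phase, at ωB97M-V/def2-TZVP//B3LYP-D3(BJ)/def2-SVP. The calculation gives a 62.4 kcal/mol barrier in electronic energy above the minimum at the reactant end of the path at ωB97M-V/def2-TZVP//B3LYP-D3(BJ)/def2-SVP in the gas phase. For the whole step it gives a reaction energy of 11.1 kcal/mol in electronic energy between the minima at the two ends of the path at ωB97M-V/def2-TZVP//B3LYP-D3(BJ)/def2-SVP in the gas phase. At this level, the step runs further uphill than the forecaster expected in guessing that the two sides would be close in stability.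

B: Take the guesses one by one, then. The height?

A: On the height, the blind forecast of 42.0 kcal/mol for the barrier in electronic energy above the minimum at the reactant end of the path at ωB97M-V/def2-TZVP//B3LYP-D3(BJ)/def2-SVP in the gas phase came out 20.4 kcal/mol too low.

B: The place of the saddle point on the path?

A: On that, the blind forecast that the transition state would be central holds: this is a central transition state.

B: The amide bond?

A: For this bond, the blind forecast of 1.85 Å for N8-C4 at the transition state came out 0.28 Å too long.

B: And the carbon-oxygen bond?

A: For that one, the forecast of 1.95 Å for C5-O6 came out 0.05 Å too short, which counts as a hit.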